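`CS/[CH:5]=[CH:3]/[CH:1]=[CH2:4].FC(F)[CH:9]=[O:2]`

What does exchanging the 2-chlorophenyl group on C9 for a difluoromethyl group do to the barrier of this ring closure, and what differs at the transition state?

In the diene `CS/[CH:5]=[CH:3]/[CH:1]=[CH2:4]` the methylthio group sits on C5, and C4 is the methylene end. The aldehyde `FC(F)[CH:9]=[O:2]` carries the difluoromethyl group on its carbonyl carbon C9, and the aldehyde `Clc1ccccc1[CH:9]=[O:2]` carries the 2-chlorophenyl group on that same atom. C4-C9 and C5-O2 form and a six-membered ring closes, as drawn here for the difluoromethyl member: `CS/[CH:5]=[CH:3]/[CH:1]=[CH2:4].FC(F)[CH:9]=[O:2]>>CS[C@H:5]1[CH:3]=[CH:1][CH2:4][C@H:9](C(F)F)[O:2]1`. The group that varies stands on an atom that gains a bond.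

From the structures one would expect the aryl ring to be conjugated with the carbonyl of its aldehyde, and that conjugation would have to be partly given up as C9 becomes tetrahedral. The chlorine at the ortho position should help a little through its inductive pull, but it would also twist the ring. The difluoromethyl group would have no such conjugation to lose, and its two fluorines should make C9 markedly more electrophilic. The forecaster concluded that the difluoromethyl member would have the lower barrier, and it guessed a size for the gap.

Unless the sentence names something else, read every energy as electronic energy at ωB97M-V/def2-TZVP on geometries from B3LYP-D3(BJ)/def2-SVP in the gas phase and every barrier as measured from the separated molecules. Now the direction: the blind forecast that the difluoromethyl member would have the lower barrier holds: the barrier in electronic energy above the separated molecules at ωB97M-V/def2-TZVP//B3LYP-D3(BJ)/def2-SVP in the gas phase for the 2-chlorophenyl member, 20.3 kcal/mol, is higher than that for the difluoromethyl member, 13.5 kcal/mol. The blind forecast of 3.0 kcal/mol for the gap by which the difluoromethyl member would lie below the other, both barriers taken in electronic energy above the separated molecules at ωB97M-V/def2-TZVP//B3LYP-D3(BJ)/def2-SVP in the gas phase, came out 3.8 kcal/mol too small. In the calculation, the barrier in electronic energy above the separated molecules at ωB97M-V/def2-TZVP//B3LYP-D3(BJ)/def2-SVP in the gas phase of the difluoromethyl member lies 6.8 kcal/mol below that of the 2-chlorophenyl member. For comparison, the barrier in electronic energy above the separated molecules at B3LYP-D3(BJ)/def2-SVP in the gas phase for the difluoromethyl member, 6.7 kcal/mol, is lower than that for the 2-chlorophenyl member, 16.0 kcal/mol.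

Now the two exo transition states, in each of which the reacting atoms form a ring of six atoms. Bond orders are Wiberg bond orders in the IAO basis, at B3LYP-D3(BJ)/def2-SVP. The change was made on C9. The next bond to ask about is C4-C9, the new bond at that atom. The two members are about the same in the C4-C9 distance and the share of its change in bond order that C4-C9 has made, all at the transition state.

The other new bond is C5-O2, between the sulfur-bearing carbon and the carbonyl oxygen. C5-O2 at the transition state of the 2-chlorophenyl member, 2.09 Å, is shorter than that bond at the transition state of the difluoromethyl member, 2.25 Å, and the share of its change in bond order that C5-O2 has made at the transition state of the 2-chlorophenyl member, 32%, is larger than that at the transition state of the difluoromethyl member, 22%. The two new bonds can also be set side by side within each structure. C4-C9 is further along than C5-O2 at the transition state of the 2-chlorophenyl member, and at the transition state of the difluoromethyl member, C4-C9 is further along than C5-O2.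

The step ends in the ring products `CS[C@H]1C=CC[C@H](C(F)F)O1` and `CS[C@H]1C=CC[C@H](c2ccccc2Cl)O1`. For these two, the reaction energy in electronic energy between the separate, relaxed molecules of the two sides at ωB97M-V/def2-TZVP//B3LYP-D3(BJ)/def2-SVP in the gas phase for the difluoromethyl member, -36.4 kcal/mol, is lower than that for the 2-chlorophenyl member, -29.1 kcal/mol.

Does the C5-O2 distance at the transition state go with the barrier in this pair?

In this pair the lower barrier in electronic energy above the separated molecules at ωB97M-V/def2-TZVP//B3LYP-D3(BJ)/def2-SVP in the gas phase goes with the longer C5-O2 distance at the transition state.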